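Let us put the step on the board: `CN(C)C(=O)[C:7]1=[CH:3][C:4](=O)[CH2:8]1>>CN(C)C(=O)[C:7]([CH:3]=[C:4]=O)=[CH2:8]`. One bond has to break, C4-C8, the ring bond between the carbonyl carbon C4 and the methylene carbon C8, and no new bond joins two atoms that were apart. Around that break the drawing changes as well. C4-C3 rises to a double bond, so C4 ends up as the ketene carbon that carries the oxygen. C7-C8 rises to a double bond, so C8 becomes a methylene end on C7. C3-C7 drops to a single bond. The dimethylamide group stays on C7 throughout. The left-hand molecule holds a four-membered ring, and the right-hand one holds no ring at all.

The step drawn here, read from left to right, is an electrocyclic ring opening of a cyclobutenone to a vinylketene.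

Now we put our questions up beside the drawing. How high is the barrier to this opening? From where do we count it? How far does the number move when the same geometries go to another level? We leave those open for a moment and fix our terms in one line: energies are given in electronic energy at ωB97M-V/def2-TZVP//B3LYP-D3(BJ)/def2-SVP in the gas phase, unless something else is named, and a barrier is counted from the reactant at its lowest located minimum.

With that agreed, the saddle point for breaking C4-C8 stands at a barrier of 28.2 kcal/mol in electronic energy above the reactant at its lowest located minimum at ωB97M-V/def2-TZVP//B3LYP-D3(BJ)/def2-SVP in the gas phase.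

Now the starting point. The reactant is one molecule, so there are no separated partners to count from. The path itself has a minimum at its reactant end, and that is a starting point of its own. Our saddle point, taken from there, has a barrier of 28.2 kcal/mol in electronic energy above the minimum at the reactant end of the path at ωB97M-V/def2-TZVP//B3LYP-D3(BJ)/def2-SVP in the gas phase.

Next we turn to the level of theory, and we write the results in one row on the board. The barrier in electronic energy above the reactant at its lowest located minimum in the gas phase, always with the saddle point and the minima on both sides as optimised at B3LYP-D3(BJ)/def2-SVP, comes to 25.5 kcal/mol at B3LYP-D3(BJ)/def2-SVP, 26.9 kcal/mol at B3LYP/6-31G(d), 27.7 kcal/mol at M06-2X/6-311+G(d,p), 29.0 kcal/mol at ωB97X-D/def2-TZVP and 28.2 kcal/mol at ωB97M-V/def2-TZVP.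

Each entry can also be read as a shift against the level of the geometries themselves, so we walk along the row. Here, in electronic energy in the gas phase, the change from B3LYP-D3(BJ)/def2-SVP to B3LYP/6-31G(d)//B3LYP-D3(BJ)/def2-SVP raises the barrier, counted from the reactant at its lowest located minimum, by 1.4 kcal/mol. Next along the row, in electronic energy in the gas phase, the change from B3LYP-D3(BJ)/def2-SVP to M06-2X/6-311+G(d,p)//B3LYP-D3(BJ)/def2-SVP raises the barrier, counted from the reactant at its lowest located minimum, by 2.2 kcal/mol. And then, in electronic energy in the gas phase, the change from B3LYP-D3(BJ)/def2-SVP to ωB97X-D/def2-TZVP//B3LYP-D3(BJ)/def2-SVP raises the barrier, counted from the reactant at its lowest located minimum, by 3.5 kcal/mol.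

That leaves the other end of the path: where does the step lead, and how does `C=C(C=C=O)C(=O)N(C)C` stand against `CN(C)C(=O)C1=CC(=O)C1`?

The step has a reaction energy in electronic energy between the minima at the two ends of the path at ωB97M-V/def2-TZVP//B3LYP-D3(BJ)/def2-SVP in the gas phase that comes to -0.8 kcal/mol.

The step shows a reaction energy in electronic energy between the minima at the two ends of the path at B3LYP-D3(BJ)/def2-SVP in the gas phase that comes to -1.9 kcal/mol.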